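The bonds to be made in `O=C1CC[N+:8](=[CH2:1])[N-:6]1.C/[CH:2]=[CH:4]\C=O>>C[C@@H:2]1[CH2:1][N:8]2CCC(=O)[N:6]2[C@@H:4]1C=O` are C1-C2 and N6-C4. No bond is lost altogether: C1-N8 drops to a single bond, and C2-C4 drops to a single bond. As drawn, from left to right, this step is a 1,3-dipolar cycloaddition of an azomethine imine to an alkene. In the first reactant, C1 is the methylene end on N8, which carries the formal positive charge, while N6 carries the formal negative charge and stands next to the carbonyl group. In the second reactant, C2 bears the methyl group and C4 the formyl group. In the product, C1, C2, C4, N6 and N8 make up a new ring, which shares both nitrogens with the old one.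

The saddle point taken up here is exo, with the formyl group s-cis to the reacting C2-C4 double bond. It and the minima on both sides were optimised at B3LYP-D3(BJ)/def2-SVP in the gas phase, and every other level is a single point on those geometries. How high is the barrier at the geometry's own level? What do the single points give with another basis set, and what with another functional? Unless something else is named, an energy here is an electronic energy at B3LYP-D3(BJ)/def2-SVP in the gas phase and a barrier is counted from the separated molecules.

The geometry's own level gives a barrier of 2.6 kcal/mol in electronic energy above the separated molecules at B3LYP-D3(BJ)/def2-SVP in the gas phase. With the basis set exchanged, the single points yield a barrier of 7.3 kcal/mol in electronic energy above the separated molecules at B3LYP-D3(BJ)/def2-TZVP//B3LYP-D3(BJ)/def2-SVP in the gas phase. With the functional exchanged instead, the calculation arrives at a barrier of 0.9 kcal/mol in electronic energy above the separated molecules at PBE0-D3(BJ)/def2-SVP//B3LYP-D3(BJ)/def2-SVP in the gas phase. The same saddle point also carries a barrier of 11.0 kcal/mol in electronic energy above the complex of the two partners at PBE0-D3(BJ)/def2-SVP//B3LYP-D3(BJ)/def2-SVP in the gas phase. The depth of the complex is no sharp number here: in a double-zeta basis close partners borrow each other's basis functions, and that lowers both the complex and the transition state by a few kcal/mol against the separated molecules.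

Now the product side of the step. The step comes out with a -38.5 kcal/mol reaction energy in electronic energy between the separate, relaxed molecules of the two sides at B3LYP-D3(BJ)/def2-SVP in the gas phase. The single points with the other basis set return a -30.4 kcal/mol reaction energy in electronic energy between the separate, relaxed molecules of the two sides at B3LYP-D3(BJ)/def2-TZVP//B3LYP-D3(BJ)/def2-SVP in the gas phase. Those with the other functional come to a -47.5 kcal/mol reaction energy in electronic energy between the separate, relaxed molecules of the two sides at PBE0-D3(BJ)/def2-SVP//B3LYP-D3(BJ)/def2-SVP in the gas phase.

How far does each single-point barrier lie from the barrier at the geometry's own level? In electronic energy in the gas phase, the change from B3LYP-D3(BJ)/def2-SVP to B3LYP-D3(BJ)/def2-TZVP//B3LYP-D3(BJ)/def2-SVP raises the barrier, counted from the separated molecules, by 4.7 kcal/mol. In electronic energy in the gas phase, the change from B3LYP-D3(BJ)/def2-SVP to PBE0-D3(BJ)/def2-SVP//B3LYP-D3(BJ)/def2-SVP lowers the barrier, counted from the separated molecules, by 1.7 kcal/mol. Outside that comparison, ωB97M-V/def2-TZVP, which benchmarks usually find more accurate, gives this step a barrier of 7.7 kcal/mol above the separated molecules and a reaction energy of -43.0 kcal/mol on the same geometries.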